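Which bonds have to be made and broken in `O=[N+]([O-])c1cc[c:6]([S@@+:8]([CH2-:3])[CH2:2][CH3:7])cc1>>O=[N+]([O-])c1cc[c:6]([S:8][CH3:3])cc1.[CH2:2]=[CH2:7]`, and what is each molecule on the two sides?

H7-C3 has to form, and H7-C7 and C2-S8 have to break.

As drawn, from left to right, this step is an alpha',beta elimination of a free sulfonium ylide over five centres, the ylide carbon taking the beta hydrogen, giving an alkene and a sulfide.

The reactant, `[CH2-:3][S@@+:8]([CH2:2][CH3:7])[c:6]1ccc([N+](=O)[O-])cc1`, is one molecule with two formal charges on neighbouring atoms: S8 bears the positive charge, and C3, a methylene carbon, bears the negative one. As drawn, S8 is a stereocentre. C2 and C7 belong to the ethyl group on S8: C2 is the methylene carbon bonded to S8, and C7 is the methyl carbon, one of whose three hydrogens is H7. C3, the atom that receives H7, is separated from C7 by S8 and C2. The benzene ring on S8 carries a nitro group para to the sulfur.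

The product side holds two molecules. One of them, `[CH3:3][S:8][c:6]1ccc([N+](=O)[O-])cc1`, is an aryl methyl sulfide in which C3 is the methyl carbon, now holding the former H7. S8 and C3 are formally uncharged there, and the stereocentre at S8 is gone. The other molecule, `[CH2:2]=[CH2:7]`, is ethene, built from C2 and C7. C7-C2 rises to a double bond.

The class is one in which one molecule becomes two; a reaction energy here is the product side's energy less the reactant side's, taken between the separate, relaxed molecules of the two sides; everything here is at B3LYP-D3(BJ)/def2-SVP in the gas phase, the geometries and harmonic frequencies too. In electronic energy the reaction energy is -31.4 kcal/mol, with zero-point energy -32.9 kcal/mol: this step's correction comes to -1.5 kcal/mol. Every vibration keeps some energy even at absolute zero, its zero-point energy; two molecules made from one have fewer vibrations together than the one had. Over all 8,144 computed steps in which one molecule becomes two, whatever their class, none larger than 24 non-hydrogen atoms, around a median of -3.8 kcal/mol, four in five of the corrections lie from -5.0 kcal/mol to -2.4 kcal/mol; for a step whose class is not counted, that gives: electronic reaction energy less 3.8 kcal/mol, margin 1.4 kcal/mol. -1.2 kcal/mol is the median correction of 50 counted steps of this one class; four in five of them lie from -1.7 kcal/mol to -1.0 kcal/mol; this step lies inside that range. The class's rule gives a further step's reaction energy with zero-point energy as its electronic reaction energy less 1.2 kcal/mol, give or take 0.5 kcal/mol, as far as that range reaches from the median; both margins are on the correction between the two kinds of energy, neither on the level's own error. The coarser rule, worked on this step, gives -35.2 kcal/mol where the calculation has -32.9 kcal/mol: 2.3 kcal/mol apart, outside the coarser rule's margin of 1.4 kcal/mol. The class's rule, worked likewise: -31.4 kcal/mol less 1.2 kcal/mol gives -32.6 kcal/mol, 0.3 kcal/mol from the computed -32.9 kcal/mol, inside the class's margin of 0.5 kcal/mol; the nearer estimate is the class's.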